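`[CH:5]#[N+:8][S-:9].Fc1cc(F)cc([C:6]#[N:4])c1`

What happens to the barrier of this ring closure when the hydrogen on C5 is replaced by an ethyl group, and which distance at the transition state goes along with the outcome?

Start from the drawn reaction of the hydrogen member, `[CH:5]#[N+:8][S-:9].Fc1cc(F)cc([C:6]#[N:4])c1>>Fc1cc(F)cc(-[c:6]2[s:9][n:8][cH:5][n:4]2)c1`. The chain C5, N8, S9 of `[CH:5]#[N+:8][S-:9]` meets the nitrile `[N:4]#[C:6]c1cc(F)cc(F)c1` at its C6 and N4 atoms. Two bonds form, C5-N4 and S9-C6. The product `Fc1cc(F)cc(-[c:6]2[n:4][cH:5][n:8][s:9]2)c1` carries a five-membered ring, with the difluorophenyl group on one ring carbon. The ethyl member starts from `CC[C:5]#[N+:8][S-:9]` and the same nitrile, and ends in `CC[c:5]1[n:8][s:9][c:6](-c2cc(F)cc(F)c2)[n:4]1`. The one change stands directly on C5, an atom that gains a bond; S9, at the other end of the chain, lies two bonds away.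

Three things are open. Does the barrier respond at all, and in which direction? Does the bond at C5 respond in its distance at the transition state? Does S9-C6, two bonds from the group, respond as well?

Here the level is ωB97M-V/def2-TZVP//B3LYP-D3(BJ)/def2-SVP in the gas phase, energies are told in electronic energy and a barrier is measured from the separated molecules, save where something else is named. Turning to the two members, from the hydrogen member to the ethyl member the barrier in electronic energy above the separated molecules at ωB97M-V/def2-TZVP//B3LYP-D3(BJ)/def2-SVP in the gas phase goes down by 2.5 kcal/mol, from 8.2 kcal/mol to 5.7 kcal/mol.

The two saddle points come next, one bond at a time. By bond order is meant the Wiberg bond order in the IAO basis, at B3LYP-D3(BJ)/def2-SVP. The bond at the carbon that carries the change is C5-N4, the new link from C5 to the nitrile nitrogen. In the optimised structures, C5-N4 at the transition state of the hydrogen member, 2.05 Å, is shorter than that bond at the transition state of the ethyl member, 2.10 Å. The other new bond, S9-C6, joins the opposite end of the chain to the nitrile carbon. Across the pair, S9-C6 at the transition state of the ethyl member, 2.61 Å, is shorter than that bond at the transition state of the hydrogen member, 2.75 Å.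

How do the two bonds stand against each other within each member? At the transition state of the hydrogen member, C5-N4 and S9-C6 are about equally far along, and S9-C6 and C5-N4 are about equally far along at the transition state of the ethyl member. Between the members, the two members are about the same in the share of its change in bond order that C5-N4 has made and the share of its change in bond order that S9-C6 has made, all at the transition state. As to the place on the path, the transition state is early in both members.

The step ends in the ring products, and here the reaction energy in electronic energy between the separate, relaxed molecules of the two sides at ωB97M-V/def2-TZVP//B3LYP-D3(BJ)/def2-SVP in the gas phase for the hydrogen member, -61.4 kcal/mol, is lower than that for the ethyl member, -58.6 kcal/mol. Barriers also come from the level of the geometries, where the barrier in electronic energy above the separated molecules at B3LYP-D3(BJ)/def2-SVP in the gas phase for the ethyl member, 1.9 kcal/mol, is lower than that for the hydrogen member, 4.4 kcal/mol.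

Which distance at the transition state goes with the barrier in this pair?

In this pair the lower barrier in electronic energy above the separated molecules at ωB97M-V/def2-TZVP//B3LYP-D3(BJ)/def2-SVP in the gas phase goes with the shorter S9-C6 distance at the transition state.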